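`C=C[C:4]([CH:1]=[CH2:5])=[O:7].CC(C)O[CH:8]=[CH2:6]`

The carbonyl carbon C4 carries the oxygen O7, the arm made of C1 and C5, and a second vinyl group that stays unchanged in the drawing, while C8 on the other partner carries an isopropoxy group and is bonded to the bare methylene end C6: `C=C[C:4]([CH:1]=[CH2:5])=[O:7].CC(C)O[CH:8]=[CH2:6]>>C=C[C:4]1=[CH:1][CH2:5][CH2:6][C@@H:8](OC(C)C)[O:7]1`. Two bonds form, C5-C6 and O7-C8. In the same step C1-C4 rises to a double bond, and C5-C1, C4-O7 and C6-C8 each drops to a single bond. The step drawn here, read from left to right, is a hetero-Diels-Alder reaction of a heterodiene with an alkene. At the saddle point the reacting atoms form a ring of six atoms, and its shape is endo. That saddle point and the minima on both sides were optimised at B3LYP-D3(BJ)/def2-SVP, and every other level here is a single point on those structures.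

A chemist planning this step has plain questions. How high is the barrier at the geometry's own level, what is the reaction energy, and how far do those numbers differ from one level to the next?

Energies are given in electronic energy at B3LYP-D3(BJ)/def2-SVP in the gas phase and a barrier is counted from the separated molecules, unless something else is named. For the climb to the saddle point, the calculation has a 6.0 kcal/mol barrier at B3LYP-D3(BJ)/def2-SVP in the gas phase, in electronic energy, above the separated molecules. The step as a whole carries a reaction energy of -38.3 kcal/mol at B3LYP-D3(BJ)/def2-SVP in the gas phase, in electronic energy, between the separate, relaxed molecules of the two sides.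

Take the basis set next. With a new one on the same functional, the computed climb is a 5.6 kcal/mol barrier at B3LYP-D3(BJ)/6-31G(d)//B3LYP-D3(BJ)/def2-SVP in the gas phase, in electronic energy, above the separated molecules. Alongside it stands a reaction energy of -37.7 kcal/mol at B3LYP-D3(BJ)/6-31G(d)//B3LYP-D3(BJ)/def2-SVP in the gas phase, in electronic energy, between the separate, relaxed molecules of the two sides. From B3LYP-D3(BJ)/def2-SVP to B3LYP-D3(BJ)/6-31G(d)//B3LYP-D3(BJ)/def2-SVP the barrier, counted from the separated molecules, moves by 0.4 kcal/mol: the two values count as about the same; both barriers are in electronic energy in the gas phase.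

Now a new functional comes in on that basis set. The saddle point then has a 9.2 kcal/mol barrier at M06-2X/6-31G(d)//B3LYP-D3(BJ)/def2-SVP in the gas phase, in electronic energy, above the separated molecules. The step as a whole has a reaction energy of -43.5 kcal/mol at M06-2X/6-31G(d)//B3LYP-D3(BJ)/def2-SVP in the gas phase, in electronic energy, between the separate, relaxed molecules of the two sides. From B3LYP-D3(BJ)/def2-SVP to M06-2X/6-31G(d)//B3LYP-D3(BJ)/def2-SVP the barrier, counted from the separated molecules, rises by 3.2 kcal/mol; both barriers are in electronic energy in the gas phase.

That functional is then paired with another basis set. This pairing yields an 11.9 kcal/mol barrier at M06-2X/def2-TZVP//B3LYP-D3(BJ)/def2-SVP in the gas phase, in electronic energy, above the separated molecules. For the step as a whole it yields a reaction energy of -38.3 kcal/mol at M06-2X/def2-TZVP//B3LYP-D3(BJ)/def2-SVP in the gas phase, in electronic energy, between the separate, relaxed molecules of the two sides. From B3LYP-D3(BJ)/def2-SVP to M06-2X/def2-TZVP//B3LYP-D3(BJ)/def2-SVP the barrier, counted from the separated molecules, rises by 5.9 kcal/mol; both barriers are in electronic energy in the gas phase.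

Two further functionals remain, both on the basis set of the geometry's own level. The first of them brings a 4.2 kcal/mol barrier at PBE0-D3(BJ)/def2-SVP//B3LYP-D3(BJ)/def2-SVP in the gas phase, in electronic energy, above the separated molecules. Its figure for the whole step is a reaction energy of -47.3 kcal/mol at PBE0-D3(BJ)/def2-SVP//B3LYP-D3(BJ)/def2-SVP in the gas phase, in electronic energy, between the separate, relaxed molecules of the two sides. From B3LYP-D3(BJ)/def2-SVP to PBE0-D3(BJ)/def2-SVP//B3LYP-D3(BJ)/def2-SVP the barrier, counted from the separated molecules, falls by 1.8 kcal/mol; both barriers are in electronic energy in the gas phase.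

The last one brings a 9.9 kcal/mol barrier at ωB97X-D/def2-SVP//B3LYP-D3(BJ)/def2-SVP in the gas phase, in electronic energy, above the separated molecules. Its figure for the whole step is a reaction energy of -42.6 kcal/mol at ωB97X-D/def2-SVP//B3LYP-D3(BJ)/def2-SVP in the gas phase, in electronic energy, between the separate, relaxed molecules of the two sides. From B3LYP-D3(BJ)/def2-SVP to ωB97X-D/def2-SVP//B3LYP-D3(BJ)/def2-SVP the barrier, counted from the separated molecules, rises by 3.9 kcal/mol; both barriers are in electronic energy in the gas phase.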